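Read from the drawing, the step `ClC(Cl)(Cl)[C:7]([O:3][C@H:2](C1OCCO1)[CH:8]=[CH2:1])=[NH:5]>>ClC(Cl)(Cl)[C:7](=[O:3])[NH:5][CH2:1]/[CH:8]=[CH:2]/C1OCCO1` has a trichloromethyl group on C7 and a dioxolane ring on C2, joined through the ring carbon that lies between the two ring oxygens. The step drawn here, read from left to right, is a [3,3]-sigmatropic rearrangement of an allylic imidate to an amide (the Overman type). The left side is the allylic imidate `[CH2:1]=[CH:8][C@H:2]([O:3][C:7](=[NH:5])C(Cl)(Cl)Cl)C1OCCO1`. Its C7 is bonded to the trichloromethyl group, to O3 and to N5, and N5 bears one hydrogen. O3 links C7 to C2, a stereocentre that also carries one hydrogen, the dioxolane ring and a vinyl group, in which C8 is the inner carbon and C1 the methylene end. The atoms N5, C7, O3, C2, C8 and C1 lie in an open chain of six atoms in this molecule, with N5 and C1 as its two ends. The right side is the amide `[O:3]=[C:7]([NH:5][CH2:1]/[CH:8]=[CH:2]/C1OCCO1)C(Cl)(Cl)Cl`. Its carbonyl carbon is C7, its carbonyl oxygen is O3, and N5 is the amide nitrogen, with one hydrogen and a link to the methylene carbon C1. C2 carries one hydrogen and the dioxolane ring, and it is no stereocentre on this side; the alkene is drawn trans. The new bond is N5-C1, and the bond that is lost is O3-C2. C7-O3 rises to a double bond, and N5-C7 drops to a single bond. C2-C8 rises to a double bond, and C8-C1 drops to a single bond. The energies are electronic, in the gas phase; reaction energies are differences between the reactant and the product, each at its lowest located minimum; the geometries come from B3LYP-D3(BJ)/def2-SVP and stay the same at both levels. From B3LYP-D3(BJ)/def2-SVP to B3LYP-D3(BJ)/def2-TZVP this step's reaction energy goes from -17.9 kcal/mol to -17.3 kcal/mol; that is a shift of +0.6 kcal/mol. Over 279 counted steps of this class, the same change of level shifts the reaction energy by +1.6 kcal/mol in the median, by +0.6 kcal/mol to +2.5 kcal/mol in eight of ten; this step, one of those counted, lies at the lower end of that span. For a further step of this class, add 1.6 kcal/mol to the value at B3LYP-D3(BJ)/def2-SVP, and the result estimates its reaction energy at B3LYP-D3(BJ)/def2-TZVP, with a margin of 1.0 kcal/mol, as far as that span reaches from the median; what the margin covers is the shift's spread among the counted steps, not the error of either level. Applied to this step, the rule turns -17.9 kcal/mol into -16.3 kcal/mol (plus 1.6 kcal/mol); the calculation at B3LYP-D3(BJ)/def2-TZVP has -17.3 kcal/mol; the difference, 1.0 kcal/mol, is inside the margin.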